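The forecaster saw the two structures and the bonds that change, and it saw no number of the calculation. The step under study is `CC[CH:8]=[N+:5]=[N-:3].CN(C)C(=O)[C:4]#[CH:9]>>CC[C@@H:8]1[N:5]=[N:3][C:4](C(=O)N(C)C)=[CH:9]1`. The step drawn here, read from left to right, is a 1,3-dipolar cycloaddition of a diazo compound to an alkyne. Partner A is `CC[CH:8]=[N+:5]=[N-:3]`, which bears N3, N5 and C8, and partner B is `[CH:9]#[C:4]C(=O)N(C)C`, which bears C4 and C9. In the drawing, C8 carries the ethyl group and a hydrogen, N3 is the terminal nitrogen of the diazo group, C4 carries the dimethylamide group and C9 is the terminal alkyne carbon. C8-C9 and N3-C4 are the new bonds, and the product is a five-membered ring made of C8, N5, N3, C4 and C9. C8-N5 drops to a single bond, and C4-C9 drops from a triple to a double bond.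

The forecaster reasoned that C8 would be the nucleophilic end of the dipole, with the ethyl group pushing electron density onto that carbon. It reasoned that the conjugated amide group would leave the alkyne electron poor and that C9, the carbon remote from that group, would be the site of attack. The forecaster expected C8-C9 to lead at the transition state, with N3-C4 lagging between the less nucleophilic nitrogen terminus and the carbon carrying the amide. It reasoned that an electron-rich dipole and an electron-poor alkyne should have a small orbital gap, and that this gap should ease the climb from the preorganized complex. The forecaster concluded that the transition state should be early, with one bond still long, the other still far from formed and the triple bond bent only slightly.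

The setting, unless another is named: electronic energy, ωB97M-V/def2-TZVP//B3LYP-D3(BJ)/def2-SVP, the gas phase, with a barrier measured from the complex of the two partners. The saddle point on this path carries a single imaginary frequency of 403i cm-1. C8-C9 makes up 69% of the stretching of the two forming bonds in the imaginary mode, and N3-C4 makes up 31% of the stretching of the two forming bonds in the imaginary mode. From the separated molecules, the calculation gives a 6.3 kcal/mol barrier above the separated molecules, in electronic energy at B3LYP-D3(BJ)/def2-SVP in the gas phase. From the complex, the climb comes to a 13.4 kcal/mol barrier above the complex of the two partners, in electronic energy at ωB97M-V/def2-TZVP//B3LYP-D3(BJ)/def2-SVP in the gas phase. The blind forecast of 9.5 kcal/mol for the barrier in electronic energy above the complex of the two partners at ωB97M-V/def2-TZVP//B3LYP-D3(BJ)/def2-SVP in the gas phase came out 3.9 kcal/mol too low. The whole path carries a reaction energy of -55.4 kcal/mol between the minima at the two ends of the path, in electronic energy at ωB97M-V/def2-TZVP//B3LYP-D3(BJ)/def2-SVP in the gas phase. The approach of the partners costs 12.7 kcal/mol of electronic energy to distort partner A into its transition-state shape at B3LYP-D3(BJ)/def2-SVP in the gas phase. Partner B requires 7.1 kcal/mol of electronic energy to distort partner B into its transition-state shape at B3LYP-D3(BJ)/def2-SVP in the gas phase. Set against these stands an electronic interaction energy of -13.6 kcal/mol between the two distorted partners at the transition state at B3LYP-D3(BJ)/def2-SVP in the gas phase.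

Now the geometry of the saddle point. The optimised structure has a C8-C9 distance of 2.17 Å at the transition state. The forecast of 2.20 Å for C8-C9 came out 0.03 Å too long, which counts as a hit. For the nitrogen-carbon contact, the same structure has an N3-C4 distance of 2.50 Å. The forecast of 2.65 Å for N3-C4 came out 0.15 Å too long, which counts as a hit. The product structure has a C8-C9 distance of 1.48 Å at the product end of the path and an N3-C4 distance of 1.44 Å. Along the path the bonds change in one stage, and along the path C8-C9 changes before N3-C4.

Bond orders are Wiberg bond orders in the IAO basis and charges are IAO charges, at B3LYP-D3(BJ)/def2-SVP. The new contacts show a bond order of 0.33 for C8-C9 at the transition state and a bond order of 0.18 for N3-C4. The bonds of the diazo group and the alkyne stand at a bond order of 1.29 for C8-N5, a bond order of 2.53 for C9-C4 and a bond order of 2.33 for N5-N3. Between the partners, partner A has given up 0.17 e of charge at the transition state, and partner B has taken up 0.17 e of charge at the transition state. How far has each new bond come? C8-C9 has covered 31% of the way to its product bond order at the transition state, and N3-C4 has covered 16% of the way to its product bond order. The two forming bonds have made 24% of their change in bond order on average. The blind forecast that the transition state would be early holds: the transition state is early.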